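Faced with the reaction `c1cc(ccc1Nc1ncc(c(n1)Oc1c(cc(C#N)cc1C)C)SCC(=O)NC[C:2]#[CH:5])C#N.[N:7](=[N+:1]=[N-:3])C1CCCCC1>>n1c(ncc(c1Oc1c(cc(C#N)cc1C)C)SCC(=O)NC[c:2]1[n:3][n:1][n:7](C2CCCCC2)[cH:5]1)Nc1ccc(cc1)C#N`, the forecaster thought that the large substrate would play almost no part, since its pyrimidine, aryl ether and thioether amide sat far from the reacting centre. The forecaster was shown the structures, the bonds that change, the method and the questions, but no number. The reaction is a cycloaddition of an azide to a terminal alkyne that gives the 1,4-triazole.

In the substrate, C5 bears hydrogen and C2 bears the methylene group that joins the alkyne to the amide nitrogen. In the cyclohexyl azide, N7 carries the ring, N3 is the terminal nitrogen and N1 stands between them. The new bonds in the product are C5-N7 and C2-N3.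

The forecaster reasoned that the methylene-linked amide at C2 would act as a weak inductive acceptor and would barely perturb the alkyne. The barrier should then be close to that of a simple alkyl azide with a propargylic alkyne. The forecaster argued that both the azide and the alkyne would have to bend substantially before the new bonds paid the cost back.

For the transition state, the forecaster expected two forming bonds of fairly similar length. The forecaster reasoned that any difference between them would come from the substitution pattern. C5 should be able to approach N7 closely because it carried only hydrogen, even with the secondary cyclohexyl group on N7. The forecaster assumed that C2 would be held back by its substituent and that N3 would have the looser contact in this orientation. The forecaster concluded that C5-N7 would be the shorter of the two forming bonds and that the difference would be modest. The forecaster ended with one figure for the barrier and one length for each new bond.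

Both energies and geometries were taken from OrbMol v2, a neural network potential. The potential was trained to match ωB97M-V with def2-TZVPD. Geometries and energies both include a correction from a small network trained on like steps at the potential's target DFT level. Gas-phase electronic energy is meant, measured from the complex of the two partners.

For the step as drawn, the calculation arrives at an activation barrier of 22.9 kcal/mol. The blind guess of 23.0 kcal/mol for the barrier ended up 0.1 kcal/mol too high. The computed step also carries a reaction energy that comes to -73.8 kcal/mol between the two end minima. Just one starting arrangement and conformer of the partners was followed.

The structure of the saddle point comes next. GFN2-xTB gave charges and Wiberg bond orders. The two new bonds stand at a bond order of 0.26 for C5-N7 in the transition structure and a bond order of 0.26 for C2-N3. The same structure has a bond order of 2.59 for C5-C2, a bond order of 1.49 for N7-N1 and a bond order of 2.05 for N1-N3.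

The optimised structures show C5-N7 at 1.35 Å at the product end of the path and C5-N7 at 2.14 Å in the transition state. The guess of 2.13 Å for C5-N7 ended up 0.01 Å too short. The other new bond appears with a C2-N3 length of 1.36 Å in the path's last minimum and C2-N3 at 2.16 Å at the saddle point. The guess of 2.22 Å for C2-N3 was 0.06 Å too long.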